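Start with what the forecaster had on the desk. It could see the two structures, the bonds that change, the level, the medium and the question put to it. It could see no number of the calculation: no energy, no length, no bond order.

You get the same view: `[OH+]=C([CH:5]=[CH2:9])[C:6](F)=[CH2:8]>>OC1=[C:6](F)[CH2:8][CH2:9][CH+:5]1`. The step drawn here, read from left to right, is a Nazarov cyclisation.

Read the left side with me. A central carbon carries the oxygen, and that oxygen holds a hydrogen and the positive charge. One arm runs from the central carbon through C5 to C9. The other runs through C6, which bears the fluorine, to C8. What happens to the two ends of this chain? C9-C8 forms, C9-C5 drops to a single bond, and C6-C8 drops to a single bond, while the central carbon's bond to C6 rises to a double bond and its bond to the oxygen drops to a single bond. The right side shows a five-membered ring, with the hydroxyl group and the fluorine on neighbouring ring atoms. The positive charge is drawn on C5 there.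

What should such a closure cost? The forecaster reasoned that the two arms would have to fold into a U before the ends could meet, and that this folding would cost something relative to an extended open cation. It expected the hydroxyl group to stabilize the open cation strongly and the closed cation somewhat less. It also expected the fluorine to help the closed form more than the open one. The forecaster guessed its barrier from these effects plus the folding cost.

And the new bond at the top of the climb? The forecaster pictured C9-C8 still long at the transition state, with the carbon skeleton only partly puckered. It concluded that charge should redistribute gradually and that the transition state should be central.

Now to the calculation, and first to the shape of the path. The path runs in one stage. How high is the climb? The level is ωB97M-V/def2-TZVP//B3LYP-D3(BJ)/def2-SVP in the gas phase and the energies are given in free energy (low modes after Grimme, 1 M), unless something else is named; a barrier is counted from the reactant at its lowest located minimum. Along that path the calculation gives a barrier of 20.5 kcal/mol in free energy (low modes after Grimme, 1 M) above the reactant at its lowest located minimum at ωB97M-V/def2-TZVP//B3LYP-D3(BJ)/def2-SVP in the gas phase. The blind forecast of 19.0 kcal/mol for the barrier in free energy (low modes after Grimme, 1 M) above the reactant at its lowest located minimum at ωB97M-V/def2-TZVP//B3LYP-D3(BJ)/def2-SVP in the gas phase lies 1.5 kcal/mol under the calculated value and counts as a hit.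

And the balance of the step as a whole? It comes to a reaction energy in free energy (low modes after Grimme, 1 M) between the separate, relaxed molecules of the two sides at ωB97M-V/def2-TZVP//B3LYP-D3(BJ)/def2-SVP in the gas phase that comes to -9.9 kcal/mol.

Turn now to the new bond, the one you watched closing on the drawing. The optimised structure has C9-C8 measuring 2.19 Å at the transition state. The forecast of 2.15 Å for C9-C8 is 0.04 Å shorter than the calculated value and counts as a hit. The closed ring then shows C9-C8 measuring 1.54 Å at the product end of the path.

Length is one measure of a bond, and bond order is another. The charges are IAO charges and the bond orders are of Wiberg's kind, in the IAO basis, at B3LYP-D3(BJ)/def2-SVP. How far have three of the changing bonds come? The calculation puts C9-C8 with a bond order of 0.40 at the transition state beside C9-C5 with a bond order of 1.44 and C6-C8 with a bond order of 1.44. C9-C8 stands at 38% of its change in bond order. The blind forecast that the transition state would be central does not hold: the transition state is early.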